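I start with the ring of five atoms in which the bonds change, and I write the reaction out: `CN(C)C(=O)[C:5]#[N+:8][N-:9]C.CN(C)[C:4]#[N:1]>>CN(C)C(=O)[c:5]1[n:8][n:9](C)[c:4](N(C)C)[n:1]1`. I read the chain C5, N8, N9 in the first molecule. N8 carries the formal plus charge and N9 the formal minus charge. C5 bears the dimethylamide group and N9 a methyl group. The second molecule brings C4 and N1, with a dimethylamino group on C4. The step drawn here, read from left to right, is a 1,3-dipolar cycloaddition of a nitrile imine to a cyano group. Two bonds form: C5-N1 and N9-C4. Both ends of the chain reach the cyano group in the same step, and the atoms close into the ring of `CN(C)C(=O)c1nc(N(C)C)n(C)n1`.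

So what is open? How high is the barrier? And which of the possible numbers for this one saddle point do I call the barrier? I fix my convention before I count. The setting, unless another is named: electronic energy, ωB97M-V/def2-TZVP//B3LYP-D3(BJ)/def2-SVP, the gas phase, with a barrier measured from the separated molecules. Here the step has a 10.6 kcal/mol barrier in electronic energy above the separated molecules at ωB97M-V/def2-TZVP//B3LYP-D3(BJ)/def2-SVP in the gas phase.

Now I walk through the kinds of energy, one at a time. Zero-point energy is my first stop. The step has an 11.7 kcal/mol barrier in electronic energy with zero-point energy above the separated molecules at ωB97M-V/def2-TZVP//B3LYP-D3(BJ)/def2-SVP in the gas phase. Enthalpy is my second stop. I note an 11.1 kcal/mol barrier in enthalpy above the separated molecules at ωB97M-V/def2-TZVP//B3LYP-D3(BJ)/def2-SVP in the gas phase. Free energy comes next, in its harmonic form. I note a 24.9 kcal/mol barrier in free energy (harmonic, 1 atm) above the separated molecules at ωB97M-V/def2-TZVP//B3LYP-D3(BJ)/def2-SVP in the gas phase. Then I turn to the low modes. I write down a 25.6 kcal/mol barrier in free energy (low modes after Grimme, 1 atm) above the separated molecules at ωB97M-V/def2-TZVP//B3LYP-D3(BJ)/def2-SVP in the gas phase.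

One choice remains. A standard state is the fixed concentration of each dissolved species to which a free energy refers. With that change, I have a 23.0 kcal/mol barrier in free energy (harmonic, 1 M) above the separated molecules at ωB97M-V/def2-TZVP//B3LYP-D3(BJ)/def2-SVP in the gas phase. For the low-mode treatment, I have a 23.7 kcal/mol barrier in free energy (low modes after Grimme, 1 M) above the separated molecules at ωB97M-V/def2-TZVP//B3LYP-D3(BJ)/def2-SVP in the gas phase.

Now I keep the structures and change the level of theory. Level after level on the same structures (the saddle point and the minima on both sides, from B3LYP-D3(BJ)/def2-SVP), the barrier in electronic energy above the separated molecules in the gas phase reads 6.2 kcal/mol at B3LYP-D3(BJ)/def2-SVP, 10.9 kcal/mol at M06-2X/6-311+G(d,p), 12.7 kcal/mol at M06-2X/def2-TZVP and 10.6 kcal/mol at ωB97M-V/def2-TZVP. I take two of these against the level of the geometry. Set against B3LYP-D3(BJ)/def2-SVP, M06-2X/6-311+G(d,p)//B3LYP-D3(BJ)/def2-SVP raises the barrier, counted from the separated molecules, by 4.7 kcal/mol; both barriers are in electronic energy in the gas phase. Set against B3LYP-D3(BJ)/def2-SVP, M06-2X/def2-TZVP//B3LYP-D3(BJ)/def2-SVP raises the barrier, counted from the separated molecules, by 6.5 kcal/mol; both barriers are in electronic energy in the gas phase.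

Where does the step lead? The step has a reaction energy of -72.0 kcal/mol in electronic energy between the minima at the two ends of the path at B3LYP-D3(BJ)/def2-SVP in the gas phase. It also has a reaction energy of -78.7 kcal/mol in electronic energy between the minima at the two ends of the path at ωB97M-V/def2-TZVP//B3LYP-D3(BJ)/def2-SVP in the gas phase.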